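What happens to the bonds in the step `NC([CH:1]=[O:5])[CH:8](O)[OH:3]>>NC([CH2:1][OH:5])[C:8](O)=[O:3]`, and what does the calculation give for its barrier? C1-H8 and O5-H3 have to be made, and C8-H8 and O3-H3 have to be broken. What changes in this step is this: a carbon-hydrogen bond forms, a hydrogen-oxygen bond forms, a carbon-hydrogen bond breaks, a hydrogen-oxygen bond breaks, a carbon-oxygen single bond becomes a double bond and a carbon-oxygen double bond becomes a single bond; the class of this step holds steps that start from one molecule, taken from two public data sets and computed anew, that share one pattern of such changes with it. The sorting looks at the changing bonds and at which of them share an atom, at nothing beyond in the molecule; the members hold up to 10 non-hydrogen atoms.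

The reactant is a chain of three carbons. Its central carbon bears an amino group and one hydrogen, and it links two end carbons of different kinds. C1 is an aldehyde carbon: it bears one hydrogen and is joined to O5 by a double bond. C8 is the carbon of a geminal diol: it bears H8, the hydroxyl group O3-H3 and a second hydroxyl group that carries no label. The reacting atoms thus lie at the two ends of the chain, and the diol end gives up two hydrogens to the other. H8 passes from C8 to C1, and H3 passes from O3 to O5. In the same step C8-O3 rises to a double bond and C1-O5 drops to a single bond. At the saddle point the reacting atoms C1, H8, C8, O3, H3 and O5 form a ring of six atoms. New in the product are a carboxylic acid group at C8 and a primary alcohol group at C1, which now bears the former H8 and the hydroxyl group O5-H3.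

One level throughout, B3LYP-D3(BJ)/def2-SVP, geometries and harmonic frequencies included; 298.15 K, an ideal gas at 1 atm; in this class one molecule passes through the saddle point; each barrier is taken from the minimum at the reactant end of the path. A Gibbs free energy of activation adds to the electronic barrier the changes in zero-point energy, thermal enthalpy and, times minus the temperature, entropy. -3.0 kcal/mol: that is the correction of this step, whose barrier is 44.0 kcal/mol in electronic energy and 41.0 kcal/mol in free energy. Among 76 steps of this class the correction runs from -4.3 kcal/mol to -2.5 kcal/mol in four cases of five, with -3.2 kcal/mol as its median; the step told here lies inside that range. An estimate for a further step of the class: its electronic barrier with 3.2 kcal/mol taken off, give or take 1.1 kcal/mol; at least four counted steps in five bear that out. Tried on this step: 44.0 kcal/mol with 3.2 kcal/mol taken off comes to 40.8 kcal/mol; the calculation gives 41.0 kcal/mol: 0.2 kcal/mol off, inside the margin.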